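In `CC(=O)[C:2]#[N+:7][S-:1].FC(F)(F)Oc1ccc([C:8]#[N:9])cc1>>CC(=O)[c:2]1[n:7][s:1][c:8](-c2ccc(OC(F)(F)F)cc2)[n:9]1` the bonds to be made are C2-N9 and S1-C8, and no bond breaks outright. The step drawn here, read from left to right, is a 1,3-dipolar cycloaddition of a nitrile sulfide to a nitrile. The nitrile sulfide is `CC(=O)[C:2]#[N+:7][S-:1]`, a chain of three atoms: C2, N7 and S1. C2 is joined to N7 by a triple bond, N7 carries a formal positive charge, and S1, at the end of the chain, carries a formal negative charge and has no other substituent. On the other side of C2 stands an acetyl group, a ketone carbonyl with its methyl group. The nitrile is `[N:9]#[C:8]c1ccc(OC(F)(F)F)cc1`, a benzene ring with two groups para to each other. One is the cyano group, with C8 attached to the ring and joined to N9 by a triple bond. The other is a trifluoromethoxy group, whose oxygen is attached to the ring and carries a carbon with three fluorines. This molecule has no formal charges. The new bonds pair the ends of the two molecules: C2, the carbon end of the chain, takes N9, the nitrogen of the cyano group, and S1 takes C8, the cyano carbon. C2-N7 and N9-C8 are each drawn triple on the left and as ring bonds on the right. The product, `CC(=O)[c:2]1[n:7][s:1][c:8](-c2ccc(OC(F)(F)F)cc2)[n:9]1`, has a new five-membered ring of C2, N7, S1, C8 and N9, with two carbons, two nitrogens and a sulfur, and it carries no formal charges. C2 now bears the acetyl group, and C8 bears the benzene ring with its trifluoromethoxy group. On geometries from B3LYP-D3(BJ)/def2-SVP throughout: electronic energies in the gas phase, with barriers from the separated molecules. This step's barrier reads 9.5 kcal/mol at B3LYP/def2-SVP and 2.6 kcal/mol at B3LYP-D3(BJ)/def2-SVP, a move by -6.9 kcal/mol. Eight of ten of the 32 steps of its class computed alike show a move between -6.9 kcal/mol and -5.7 kcal/mol, with a median of -6.5 kcal/mol: this step lies at the lower edge of that span. For a next step of this class computed alike: add the class's median to the barrier at B3LYP/def2-SVP and allow for 0.8 kcal/mol: in eight of ten or more of these steps the sum lay that near the barrier at B3LYP-D3(BJ)/def2-SVP. On this step itself 9.5 kcal/mol with the median added gives 3.0 kcal/mol, 0.4 kcal/mol from the 2.6 kcal/mol at B3LYP-D3(BJ)/def2-SVP: within that allowance; without the median added the miss is 6.9 kcal/mol; this step is one of the 32 steps counted.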